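Read the groups at the reacting atoms straight off this drawing: `CC(=O)c1ccc([C:6]#[N+:4][CH2-:5])cc1.COC(=O)[C:8]#[N:1]>>COC(=O)[C:8]1=[N:1][CH2:5][N:4]=[C:6]1c1ccc(C(C)=O)cc1`. As drawn, from left to right, this step is a 1,3-dipolar cycloaddition of a nitrile ylide to a cyano group. What do you find on the left? The ylide carries a benzene ring on C6, and that ring bears an acetyl group para to C6. At the other end of the ylide, C5 is a methylene end with the formal negative charge, and the formal positive charge stands on N4, the middle atom. What is its partner? In the second molecule, a cyano group, made up of C8 and N1, is bound through C8 to the carbonyl carbon of a methyl ester group, and N1 carries nothing beyond its triple bond to C8. Now the right side. The product is one neutral molecule with a five-membered ring of three carbons and two nitrogens. Which bonds are new? You have two of them: C6-C8 forms between the aryl-bearing carbon and the ester-bearing carbon, and C5-N1 forms between the methylene end and the cyano nitrogen. Which bonds are gone? None breaks outright, and no atom leaves. C8-N1, triple on the left, is drawn double in the ring, and the triple bond of the ylide is drawn double as well, with N4 and C6 as its ends. Where do the formal charges go? The product carries none. C5 stands between N1 and N4 as the ring's methylene, and the aryl ring on C6 and the ester group on C8 are neighbours across the new bond. The two levels differ in how the energy is computed, not in the structures: the geometries are those of B3LYP-D3(BJ)/def2-SVP; electronic energies in the gas phase are used throughout; a reaction energy is the difference between the separate, relaxed molecules of the two sides. From M06-2X/def2-TZVP to ωB97M-V/def2-TZVP this step's reaction energy goes from -65.4 kcal/mol to -69.2 kcal/mol: the reaction energy shifts by -3.8 kcal/mol. In this class, with 54 steps counted, the shift has its median at -4.0 kcal/mol; -4.6 kcal/mol to -3.4 kcal/mol holds eight of ten; this step, one of those counted, lies inside that span. On a further step of the class, take 4.0 kcal/mol off its reaction energy at M06-2X/def2-TZVP to estimate the one at ωB97M-V/def2-TZVP, usually to within 0.6 kcal/mol, that span's farthest reach from its median; such a margin covers the move from one level to the other and says nothing of the error left at the second. Applied to this step, the rule turns -65.4 kcal/mol into -69.4 kcal/mol (less 4.0 kcal/mol), where ωB97M-V/def2-TZVP gives -69.2 kcal/mol, 0.2 kcal/mol away, inside the margin; taken over unchanged, the value at M06-2X/def2-TZVP would lie 3.8 kcal/mol from the one at ωB97M-V/def2-TZVP.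

How often such an estimate holds was counted on some computed cases of the class; for further cases it may hold less often.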